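One group is exchanged between the two reactants: the 3-fluorophenyl member `Fc1cccc(C2([SH+:4][SiH2-:3])CC2)c1` has a 3-fluorophenyl group at the position where the tert-butyl member `CC(C)(C)C1([SH+:4][SiH2-:3])CC1` has a tert-butyl group. Everything else in the two drawings is identical. The group stands on a carbon of a three-membered ring. That ring carbon also carries S4, and it lies between the group and the sulfur. None of the bonds of the exchanged group forms or breaks.

What happens at the sulfur? The drawn reaction of the 3-fluorophenyl member is `Fc1cccc(C2([S@@H+:4][SiH2-:3])CC2)c1>>Fc1cccc(C2([S:4][SiH3:3])CC2)c1`, and the tert-butyl member has its own copy of it. S4 starts with a formal positive charge and Si3 with a formal negative charge. H4 passes from the sulfur to the silicon: Si3-H4 forms and S4-H4 breaks in the same step, and the drawn product has no formal charges.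

Does a group placed on the ring carbon reach the barrier? Here the level is ωB97M-V/def2-TZVP//B3LYP-D3(BJ)/def2-SVP in the gas phase, energies are told in electronic energy and a barrier is measured from the reactant at its lowest located minimum, save where something else is named. For this pair, going from the tert-butyl member to the 3-fluorophenyl member lowers the barrier in electronic energy above the reactant at its lowest located minimum at ωB97M-V/def2-TZVP//B3LYP-D3(BJ)/def2-SVP in the gas phase by 2.2 kcal/mol, from 21.8 kcal/mol to 19.6 kcal/mol.

What do the two transition states look like? To follow the bonds, bond orders are Wiberg bond orders in the IAO basis and charges are IAO charges, at B3LYP-D3(BJ)/def2-SVP. The exchanged group is tied through the ring carbon to S4. The bond to ask about is therefore S4-H4, and then its partner Si3-H4. How far has each come in the tert-butyl member? Si3-H4 and S4-H4 are about equally far along at the transition state of the tert-butyl member. And in the 3-fluorophenyl member? Si3-H4 and S4-H4 are about equally far along at the transition state of the 3-fluorophenyl member.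

Where on the path do these points stand? The transition state is central in both members. For the remaining measures of the transfer, the two members are about the same in the mean share of their change in bond order that the two forming and breaking bonds have made, the charge on Si3, the charge on H4 and the synchronicity, all at the transition state.

What charge does the sulfur itself hold at this point? The calculation places -0.03 e on S4 at the transition state of the tert-butyl member and -0.01 e on S4 at the transition state of the 3-fluorophenyl member.

Where does the step end? The products are `Fc1cccc(C2([S:4][SiH3:3])CC2)c1` and `CC(C)(C)C1([S:4][SiH3:3])CC1`, with the former H4 now on Si3. In energy, the reaction energy in electronic energy between the reactant and the product, each at its lowest located minimum at ωB97M-V/def2-TZVP//B3LYP-D3(BJ)/def2-SVP in the gas phase for the 3-fluorophenyl member, -45.5 kcal/mol, is lower than that for the tert-butyl member, -43.4 kcal/mol.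

How do the barriers look at the method that supplied the structures? There, the barrier in electronic energy above the reactant at its lowest located minimum at B3LYP-D3(BJ)/def2-SVP in the gas phase for the tert-butyl member, 17.5 kcal/mol, is higher than that for the 3-fluorophenyl member, 15.2 kcal/mol.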